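On seeing the structures, the forecaster thought of a four-membered arrangement of reacting atoms and expected the step to be costly. What do the drawings themselves say? The reactant is `C/[C:8]([OH:4])=[C:9](\C)[C:2](N)=O`, and the products are `C[C:8]#[C:9]C` and `N[C:2](=O)[OH:4]`. O4 is bonded to C8 in the reactant and to C2 in the product. C2-O4 forms, C2-C9 breaks and C8-O4 breaks. The reacting atoms C8, C9, C2 and O4 form a ring of four atoms at the saddle point.

How did the forecaster get from there to a barrier? The forecaster reasoned that orbitals could not align well in so small a ring. It reasoned that a carbon-carbon single bond and a carbon-oxygen bond would both have to be given up at once. The forecaster held that the hydroxyl oxygen would be nucleophilic toward the amide carbon, and, mistakenly, that the amino group could take up charge there; that group is a π donor, and it is the carbonyl oxygen that takes up charge when a nucleophile adds to an amide. Even with that supposed help the forecaster expected a high barrier.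

And the look of the transition state? The forecaster judged that the exchange of bonds would be an unfavourable one, so it expected a late transition state. The forecaster pictured a new C2-O4 contact that would already be fairly short. It expected C8-O4 to be stretched beyond an ordinary single bond.

What has to be known to test this? The geometry is the thing to ask for at the start. The calculation gives a saddle point with C2-O4 at 1.61 Å and C2-C9 at 1.73 Å and C8-O4 at 2.07 Å at the transition state.

Distances alone do not say how far a bond has changed, and a further measure is needed. For what comes next, the charges are IAO charges and the bond orders are of Wiberg's kind, in the IAO basis, at B3LYP-D3(BJ)/def2-SVP on the data set's geometries. For the new bond the calculation gives a bond order of 0.64 for C2-O4 at the transition state, and for the carbon-carbon bond of the ring a bond order of 0.58 for C2-C9. For the bond of the oxygen to its old carbon it gives a bond order of 0.27 for C8-O4. What of the carbon-carbon bond that is drawn triple in the product? There the calculation gives a bond order of 2.12 for C8-C9 at the transition state.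

How far has each bond come, as a share of its change? By the calculation, C2-O4 has made 62% of its change in bond order, and C2-C9 has made 39% of its change in bond order. For the third bond, C8-O4 has made 74% of its change in bond order. Set side by side, C2-O4 is further along than C2-C9 at the transition state, and at the transition state, C2-C9 is less advanced than C8-O4. As an overall measure, on average the three forming and breaking bonds stand at 58% of their change in bond order at the transition state. The calculation also gives a synchronicity of 0.83 at the transition state.

Where does the charge sit in the ring? The calculation gives C2 with a charge of 0.54 e at the transition state and O4 with a charge of -0.59 e. On the two carbons of the future alkyne it gives C8 with a charge of 0.16 e and C9 with a charge of -0.04 e.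

Now the energies, and what must be known about them beforehand is their convention: the level is B3LYP-D3/TZVP in the gas phase and the energies are given in electronic energy, unless something else is named; a barrier is counted from the reactant as the data set optimised it on its own. The energies are the RGD1 data set's own, at B3LYP-D3/TZVP; the set assigned the saddle point to this reaction with a trained classifier and reports no path followed from it at a DFT level; bond orders and charges are ours, at B3LYP-D3(BJ)/def2-SVP on the data set's geometries. How high is the saddle point? The calculation gives an 80.0 kcal/mol barrier in electronic energy at B3LYP-D3/TZVP in the gas phase (above the reactant as the data set optimised it on its own). Where do the two products stand? The calculation gives a reaction energy of 29.9 kcal/mol in electronic energy at B3LYP-D3/TZVP in the gas phase (between the molecules of the two sides, each as the data set optimised it on its own). For the back reaction it gives a reverse barrier of 50.1 kcal/mol in electronic energy at B3LYP-D3/TZVP in the gas phase (above the separate products, each as the data set optimised it on its own).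

That leaves the guesses, one at a time. On the height: the blind forecast of 58.0 kcal/mol for the barrier in electronic energy at B3LYP-D3/TZVP in the gas phase (above the reactant as the data set optimised it on its own) came out 22.0 kcal/mol too low. On the place of the saddle point between the two sides: the blind forecast that the transition state would be late does not hold: the transition state is central. On the new bond to oxygen: the blind forecast of 1.85 Å for C2-O4 at the transition state came out 0.24 Å too long. On the old bond to oxygen: the forecast of 1.75 Å for C8-O4 came out 0.32 Å too short.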